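The question is which bonds this step makes and changes, and what the calculation gives for it. As drawn, `C[C:9](C)=[S+:5][O-:2].c1cncc(C[C:6]#[CH:3])c1>>C[C:9]1(C)[S:5][O:2][C:6](Cc2cccnc2)=[CH:3]1` has two methyl groups on C9, one hydrogen on C3, and on C6 a methylene group that links it to a pyridine ring, at the ring carbon two bonds from the nitrogen. The step drawn here, read from left to right, is a 1,3-dipolar cycloaddition of a sulfine (a thiocarbonyl oxide) to an alkyne.

Two molecules stand on the left. The sulfine `C[C:9](C)=[S+:5][O-:2]` is a chain of C9, S5 and O2, with C9 doubly bonded to S5, a formal positive charge on S5 and a formal negative charge on O2. The alkyne `c1cncc(C[C:6]#[CH:3])c1` is terminal, with a triple bond between C3 and C6. One neutral molecule stands on the right, `C[C:9]1(C)[S:5][O:2][C:6](Cc2cccnc2)=[CH:3]1`, and it contains a five-membered ring of C9, S5, O2, C6 and C3. Two bonds are new in it: C9-C3 joins the carbon end of the sulfine to the alkyne carbon that bears hydrogen, and O2-C6 joins the oxygen end to the alkyne carbon that bears the methylene group. No pair of atoms loses its bond outright. C9-S5 drops to a single bond, and C3-C6 drops to a double bond. The formal charges on S5 and O2 are gone, and C9 now has four single bonds.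

One set of geometries, optimised at B3LYP-D3(BJ)/def2-SVP, serves both levels; reaction energies are differences between the separate, relaxed molecules of the two sides; the comparison is of electronic energies in the gas phase. For this step the calculation gives a reaction energy of -61.5 kcal/mol at B3LYP-D3(BJ)/def2-SVP and of -43.1 kcal/mol at B3LYP-D3(BJ)/def2-TZVP; that is a shift of +18.4 kcal/mol. For this class (679 counted steps), the same change of level shifts the reaction energy by +19.0 kcal/mol in the median, by +17.7 kcal/mol to +20.7 kcal/mol in eight of ten; this step is among those counted and lies inside that span. As to a further step of the class, the class's rule gives that step's reaction energy at B3LYP-D3(BJ)/def2-TZVP as the one at B3LYP-D3(BJ)/def2-SVP plus 19.0 kcal/mol; 1.7 kcal/mol is the margin (how far that span reaches from its median); such a margin covers the move from one level to the other and says nothing of the error left at the second. This step by the rule: -61.5 kcal/mol plus 19.0 kcal/mol comes to -42.5 kcal/mol, where B3LYP-D3(BJ)/def2-TZVP gives -43.1 kcal/mol; the two values lie 0.6 kcal/mol apart, inside the margin.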